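Exam question: follow the step that joins the two molecules below along its path, from the reactant end to the product end.

Answer. In `CC[C:4]#[N+:7][N-:2]C` the three reacting heavy atoms run C4, N7, N2. C4 carries an ethyl group and is joined to N7 by a triple bond; N7 bears the positive formal charge and no substituent; N2 bears the negative formal charge and a methyl group. In `CCO[C:3]#[CH:9]` C3 carries an ethoxy group through its oxygen, C9 carries a hydrogen, and a triple bond joins the two carbons. The product as drawn is `CCO[c:3]1[c:4](CC)[n:7][n:2](C)[cH:9]1`. It holds a five-membered ring, and every atom of both reactants stands in that ring or on it. Reading round the ring gives C3, C4, N7, N2 and C9, with C9 joined back to C3. The ethoxy group stays on C3, the ethyl group on C4, the methyl group on N2 and the hydrogen on C9, so the ethoxy and ethyl groups stand on neighbouring ring atoms. The product as drawn carries no formal charges. Two bonds form: C4-C3 joins the carbon bearing the ethyl group to the carbon bearing the ethoxy group, and N2-C9 joins the nitrogen bearing the methyl group to the carbon bearing the hydrogen. C4-N7 and C3-C9, triple bonds as drawn in the reactants, are ring bonds in the product.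

The step drawn here, read from left to right, is a 1,3-dipolar cycloaddition of a nitrile imine to an alkyne.

Two statements fix the terms of what comes next. Unless something else is named, barriers are counted from the complex of the two partners and given in electronic energy, in the gas phase, at B3LYP-D3(BJ)/def2-SVP. The bond orders are of Wiberg's kind, in the IAO basis.

Where on the path does the transition state lie? The transition state is reached at 18% of the stretch of the path in which the bonds change. How far have the bond changes come at that point? Judged by how far the bond changes have come at the transition state, 15% on average (under 40% early, over 60% late), the transition state is early; the per cent of the stretch says where it lies on the way, which is another measure. The atoms to look at are C4 and C3, with N2 and C9: once 18% of the stretch of the path in which the bonds change lies behind, the electronic energy at B3LYP-D3(BJ)/def2-SVP in the gas phase has come to 10.5 kcal/mol above the complex of the two partners; C4-C3 measures 2.29 Å (bond order 0.21), N2-C9 measures 2.56 Å (0.17).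

How high is the barrier? The climb comes out as a barrier that comes to 10.5 kcal/mol above the complex of the two partners, in electronic energy at B3LYP-D3(BJ)/def2-SVP in the gas phase. On the same geometry, the calculation also gives a barrier that comes to 12.0 kcal/mol above the complex of the two partners, in electronic energy at ωB97M-V/def2-TZVP//B3LYP-D3(BJ)/def2-SVP in the gas phase. Along the path the bonds change in one stage.

Turn again to C4-C3 and N2-C9: once 50% of the stretch of the path in which the bonds change lies behind, the electronic energy at B3LYP-D3(BJ)/def2-SVP in the gas phase has come to 13.0 kcal/mol below the complex of the two partners; C4-C3 measures 1.78 Å (bond order 0.80), N2-C9 measures 2.21 Å (0.62). From the point at 50% of that stretch the energy has 94.3 kcal/mol yet to fall to the minimum at the product end of the path. The calculation gives a -107.3 kcal/mol reaction energy between the minima at the two ends of the path, in electronic energy at B3LYP-D3(BJ)/def2-SVP in the gas phase.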